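`OC[C@@H:7]([O:4][CH:6]=[CH2:3])[CH:2]=[CH2:8]>>OC/[CH:7]=[CH:2]\[CH2:8][CH2:3][CH:6]=[O:4]`

`c1cc([C@@H:7]([O:4][CH:6]=[CH2:3])[CH:2]=[CH2:8])ccn1>>c1cc(/[CH:7]=[CH:2]\[CH2:8][CH2:3][CH:6]=[O:4])ccn1`

Taken from left to right as drawn, the one reaction is a Claisen-type [3,3]-sigmatropic rearrangement of an allyl vinyl or allyl aryl ether, sulfide or amine and so is the other.

The single change between the two structures is the group on C7: a hydroxymethyl group in the hydroxymethyl member and, in the 4-pyridyl member, a 4-pyridyl group attached through the ring carbon opposite the nitrogen. On the left-hand side of each reaction stands an allyl vinyl ether. There, O4 links C7 to C6, C6 is double-bonded to C3, and C7 also bears C2, which is double-bonded to C8. On the right-hand side of each reaction stands an open-chain aldehyde, with its carbonyl group at C6. C3 and C8 link C6 to C2, and C2 is double-bonded to C7. The bond changes are the same in both members. The right-hand side has a new bond, C3-C8, and O4-C7 is lost. C6-O4 rises to a double bond, and C7-C2 rises to a double bond. C3-C6 drops to a single bond, and C2-C8 drops to a single bond. On both sides of each reaction, the varied group is bonded directly to C7, an atom whose bonds change.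

The four numbers rest on the structures optimised in the gas phase; a reaction energy is, for both members, the difference between the reactant and the product, each at its lowest located minimum, left-hand side subtracted from right-hand side; lower means more negative or less positive, and a lower member is named only where the two differ by more than 1.0 kcal/mol; only the medium changes; the reaction energies stay electronic and at B3LYP-D3(BJ)/def2-SVP. In the gas phase, -18.1 kcal/mol is computed as the reaction energy of the hydroxymethyl member, -18.9 kcal/mol as that of the 4-pyridyl member, 0.8 kcal/mol from each other: no lower member is named. The hydroxymethyl member's reaction energy in a conductor-like polarizable continuum model of toluene amounts to -18.8 kcal/mol, the 4-pyridyl member's to -20.0 kcal/mol; the 4-pyridyl member's reaction energy is the lower of the two, by 1.2 kcal/mol. The difference, the 4-pyridyl member's reaction energy less the hydroxymethyl member's, is itself a reaction energy: that of a formal exchange, the 4-pyridyl member's reaction run forwards and the hydroxymethyl member's run backwards. Putting the conductor-like model of toluene in place of the gas phase shifts the hydroxymethyl member's reaction energy by -0.7 kcal/mol and the 4-pyridyl member's by -1.1 kcal/mol; the difference between the two changes by 0.4 kcal/mol, from -0.8 kcal/mol to -1.2 kcal/mol. Within the class (1,477 counted pairs from 1,515 reactions), a pair's difference changes by a median of 0.3 kcal/mol, against 0.6 kcal/mol for a reaction energy alone, both as sizes; in eight pairs out of ten the change is 0.6 kcal/mol or less; for the 1,083 pairs that can be ranked in the gas phase, the ranking in the conductor-like model of toluene is the same in 1,015, reversed in none and too close to call in 68; this pair was itself counted. On a further pair from this class, the difference in the gas phase is kept as the estimate in the conductor-like model of toluene, with 0.6 kcal/mol either way covering eight cases out of ten; the lower member stays the lower in 1,015 of 1,083 pairs that can be ranked; for a single reaction energy the median shift is 0.6 kcal/mol, two times the difference's 0.3 kcal/mol or more; agreement between the two settings is counted; the accuracy of the continuum model is a separate matter. Held against that rule, this pair's difference changes by 0.4 kcal/mol, within the rule's 0.6 kcal/mol; the call is too close in the gas phase; in the conductor-like model of toluene the lower reaction energy belongs to the 4-pyridyl member.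

How often such an estimate holds was counted on some computed cases of the class; for further cases it may hold less often.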